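The bonds that have to be made and broken carry their atom labels in `C=[C:1](/[CH:2]=[CH:8]\O)[C:3](C)(C)[CH3:4]>>C[C:3](C)=[CH2:4].C=[C:1]=[CH:2][CH2:8]O`. A carbon-hydrogen bond forms, a carbon-carbon bond breaks, a carbon-hydrogen bond breaks, two carbon-carbon single bonds become double bonds and a carbon-carbon double bond becomes a single bond: this pattern the step shares with the other members of its class, steps that start from one molecule, all from two public data sets, all recomputed at one level. In the steps of one class the same bonds change and the same ones share an atom; the members have at most 10 non-hydrogen atoms.

The reactant `C=[C:1](/[CH:2]=[CH:8]\O)[C:3](C)(C)[CH3:4]` is one open-chain molecule, a diene whose four-carbon chain runs from C8 through C2 and C1 to an unlabelled terminal methylene carbon. C8 bears a hydroxyl group and one hydrogen, and C2 bears one hydrogen. C1 carries a tert-butyl group, attached through C3. C3 is a quaternary carbon that holds two methyl groups besides C4, and C4 is the third methyl carbon of that group, with H4 as one of its three hydrogens. C4-H4 breaks and C8-H4 forms, which places H4 on C8, the carbon that bears the hydroxyl group. C3-C1 breaks, and this is the bond that divides the carbon skeleton into two molecules. C3-C4 rises to a double bond, C1-C2 rises to a double bond, and C8-C2 drops to a single bond. At the saddle point the reacting atoms C8, C2, C1, C3, C4 and H4 form a ring of six atoms. The products are the alkene `C=C(C)C` and the allene `C=[C:1]=[CH:2][CH2:8]O`, in which C1 is double-bonded to both of its neighbours and C8 is a methylene carbon bearing the hydroxyl group.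

In this class one molecule passes through the saddle point; its barriers here are measured from the minimum at the reactant end of the path, at B3LYP-D3(BJ)/def2-SVP, on that level's own geometries and harmonic frequencies, the gas ideal at 1 atm, 298.15 K. Zero-point energy, thermal enthalpy and entropy all change on the way up; the first two changes, and minus the temperature times the third, make the electronic barrier a free energy of activation. This step's barrier is 72.2 kcal/mol in electronic energy and 66.5 kcal/mol in free energy: a correction of -5.7 kcal/mol. By itself the entropy term is -0.3 kcal/mol: on one molecule's way to the saddle point, translation and nearly all rotation stay as they were. In the 41 steps counted for this class the median correction is -3.9 kcal/mol, four in five from -5.4 kcal/mol to -2.7 kcal/mol; this step's correction lies under that range. For a further step of the class: its electronic barrier less 3.9 kcal/mol, margin 1.5 kcal/mol: enough in at least four of five counted steps. Tried on this step: 72.2 kcal/mol with 3.9 kcal/mol taken off comes to 68.3 kcal/mol; the calculation gives 66.5 kcal/mol: 1.8 kcal/mol off, outside the margin.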